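How high is the barrier for joining an aryl group to a methyl acrylate unit held on palladium? The step is drawn here: `[Pd:6]<-1(<-[P:4](C2CCCCC2)(C2CCCCC2)C2CCCCC2)([c:3]2c(/C=C3/C(=S)NC(=O)S3)cccc2)(<-[CH2:1]=[CH:2]1C(=O)OC)[Br:5]>>[Pd:6]<-1<-2(<-[P:4](C3CCCCC3)(C3CCCCC3)C3CCCCC3)([C@@H:2](C(=O)OC)[CH2:1][c:3]32[cH]1cccc3/C=C1\SC(NC1=S)=O)[Br:5]`. The source of the geometries and energies is a neural network potential, OrbMol v2. The aryl ring is bonded to Pd6 through C3, and the ring carbon beside C3 bears an alkene link to a thiazolidine ring with a carbonyl and a thiocarbonyl group. The change drawn is an insertion of an alkene into a bond between palladium and an aryl carbon. The methyl ester sits on C2, while C1 carries only hydrogen. In the starting complex Pd6 bears tricyclohexylphosphine and bromide. As drawn, C3-C1 forms, Pd6-C1 breaks, C2-C1 drops to a single bond, Pd6-C2 becomes a σ bond and Pd6-C3 loosens. This is one step of the cycle, from a complex treated as formed.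

The drawing leaves several questions open. How does the alkene lie at the start, and which ligands stand opposite each other on the metal? At the start the alkene already lies near the plane of the other ligands, and the cost of turning it from an upright form is not counted. On Pd6, C3 lies opposite Br5 at the start and C2 opposite P4 at the end, and no rearranged form was calculated.

How far must C3 travel to reach C1, and how do the bonds to the metal respond along the way? C3-C1 is 2.73 Å at the outset, 1.92 Å at the top and 1.53 Å at the finish. Pd6-C3 is 2.02 Å at the outset and 2.12 Å at the top, and at the outset Pd6-C1 is 2.41 Å, at the top 2.35 Å, at the finish 2.70 Å. Which atom of the former alkene stays on the metal? At the top Pd6-C2 is 2.11 Å, at the finish 2.05 Å. C2-C1 measures 1.43 Å at the top, against 1.35 Å at the outset and 1.53 Å at the finish. What becomes of the aryl ring once it has moved? At the end the ring that moved is held side-on by Pd6, through C3 and a neighbouring carbon, drawn as two arrows. And the remaining ligands? At the outset Pd6-P4 is 2.31 Å, at the top 2.36 Å, at the finish 2.42 Å.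

OrbMol v2 imitates ωB97M-V/def2-TZVPD, and a small network trained at this level on like steps corrected its electronic energies. At the outset Pd6-Br5 is 2.54 Å, at the top 2.47 Å, at the finish 2.45 Å. Values are gas-phase electronic energy, measured from the starting form. The path crosses a saddle point 14.2 kcal/mol above the start. One initial conformer stands behind the barrier. The step ends 1.5 kcal/mol below its start. The product side faces a barrier of 15.7 kcal/mol for the way back.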